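`CC(=O)[N-:4]/[N+:7](C)=[N:3]/C.COC(=O)[CH:6]=[CH2:2]>>COC(=O)[C@H:6]1[N:3](C)[N:7](C)[N:4](C(C)=O)[CH2:2]1`

`CC(=O)[N-:4]/[N+:7](C)=[N:3]/C.CO[CH:6]=[CH2:2]>>CO[C@H:6]1[N:3](C)[N:7](C)[N:4](C(C)=O)[CH2:2]1`

The pair shown is made of two reactions of a single class: from left to right as drawn, a 1,3-dipolar cycloaddition of an azimine to an alkene each time.

One group is changed between the two drawings: the methoxycarbonyl member carries a methoxycarbonyl group on C6, bonded through its carbonyl carbon, and the methoxy member carries a methoxy group on C6, bonded through its oxygen. The left-hand side of each reaction has two separate molecules. One is the azimine, the same in both members, with a chain of three nitrogens: N3 and N7 each bear a methyl group, N4 bears an acetyl group, and N3-N7 is drawn as a double bond. N7 carries a positive formal charge and N4 a negative one. The other molecule is the alkene, with the double bond C6-C2 between the methylene end C2 and the carbon C6 that bears the changed group. The right-hand side of each reaction is a single molecule with a five-membered ring of C6, N3, N7, N4 and C2. The bond N3-C6 forms and the bond N4-C2 forms. N3-N7 drops to a single bond, and C6-C2 drops to a single bond. No bond breaks, and both formal charges are gone. On both sides the changed group stands directly on C6, an atom whose bonds change.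

The reaction energies compared are electronic ones, from the single level B3LYP-D3(BJ)/def2-SVP; both reaction energies are defined alike: the difference between the separate, relaxed molecules of the two sides, with the left-hand side subtracted; structures are not part of the comparison: reactants and products are the gas-phase ones in both media; lower means more negative or less positive, and a lower member is named only where the two differ by more than 1.0 kcal/mol.

In the gas phase the reaction energy of the methoxycarbonyl member is -48.0 kcal/mol and that of the methoxy member -45.5 kcal/mol: the methoxycarbonyl member is lower in reaction energy by 2.5 kcal/mol.

The methoxycarbonyl member has a reaction energy of -41.8 kcal/mol in a conductor-like polarizable continuum model of acetonitrile, the methoxy member one of -42.0 kcal/mol; neither is named as the lower, since 0.2 kcal/mol is too close to call.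

The difference, the methoxy member's reaction energy less the methoxycarbonyl member's, is what a formal exchange would cost or give: the methoxy member's reaction forwards together with the methoxycarbonyl member's backwards.

On going from the gas phase to the conductor-like model of acetonitrile the reaction energy of the methoxycarbonyl member shifts by +6.2 kcal/mol, the one of the methoxy member by +3.5 kcal/mol; the difference was +2.5 kcal/mol and becomes -0.2 kcal/mol: a change of 2.7 kcal/mol.

The count for this class covers 289 pairs built from 214 reactions: one reaction energy shifts by 6.1 kcal/mol and a pair's difference by 1.0 kcal/mol (median sizes); in eight pairs out of ten the difference changes by 1.7 kcal/mol at most; for the 224 pairs that can be ranked in the gas phase, the ranking in the conductor-like model of acetonitrile is the same in 193, reversed in 1 and too close to call in 30; this pair is part of that count.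

For a pair of the class that was not counted, the difference in the gas phase serves as the estimate in the conductor-like model of acetonitrile, to within 1.7 kcal/mol eight times out of ten; the ranking is kept in 193 of 224 ranked pairs; one reaction energy alone shifts by 6.1 kcal/mol in the median, at least double the 1.0 kcal/mol of a difference; the accuracy of the continuum model is not what these counts test.

For this pair the rule is off by 2.7 kcal/mol, a miss outside the 1.7 kcal/mol that covers eight pairs in ten; the ranking that can be given in the gas phase, with the methoxycarbonyl member lower, is too close to call in the conductor-like model of acetonitrile.

How often such an estimate holds was counted on some computed cases of the class; for further cases it may hold less often.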